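`Fc1ccccc1[C:4]#[N+:6][S-:7].FC(F)(F)[C:2]#[CH:1]>>Fc1ccccc1-[c:4]1[n:6][s:7][cH:1][c:2]1C(F)(F)F`

`FC(F)[C:4]#[N+:6][S-:7].FC(F)(F)[C:2]#[CH:1]>>FC(F)[c:4]1[n:6][s:7][cH:1][c:2]1C(F)(F)F`

The pair shown is made of two reactions of a single class: from left to right as drawn, a 1,3-dipolar cycloaddition of a nitrile sulfide to an alkyne each time.

One swap separates the two: the group on C4 is a 2-fluorophenyl group in the 2-fluorophenyl member and a difluoromethyl group in the difluoromethyl member. Left-hand sides first: each has two molecules. One is the nitrile sulfide, a chain of C4, N6 and S7 with a triple bond between C4 and N6, a formal plus on N6 and a formal minus on S7. The other, in both members, is the alkyne, with a triple bond between C2 and C1, a trifluoromethyl group on C2 and a hydrogen on C1.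

Each right-hand side is one molecule with a five-membered ring. Note to self: going round that ring from C4 gives N6, S7, C1, C2 and back to C4. New on the right: C4-C2 forms, and S7-C1 forms. Both triple bonds are gone, and the atom pairs C4, N6 and C2, C1 are each joined by a ring bond. The formal charges on N6 and S7 are gone as well.

Now where the swapped group sits. On both sides it is bonded directly to C4, one of the atoms whose bonds change. The 2-fluorophenyl group is attached through a ring carbon, and its fluorine stands on the ring carbon next to that one. In the difluoromethyl group, both fluorines stand on the carbon bonded to C4.

For both members the reaction energy is taken between the separate, relaxed molecules of the two sides, right-hand side less left-hand side; lower means more negative or less positive, and a lower member is named only where the two differ by more than 1.0 kcal/mol; the four numbers rest on the structures optimised at B3LYP-D3(BJ)/def2-SVP, on which the harmonic frequencies are computed at the same level; the reaction energies compared come from the single level B3LYP-D3(BJ)/def2-SVP, for the gas phase; in the free energies the temperature is 298.15 K and each molecule is an ideal gas at 1 atm; both reactions join two molecules into one; the entropy lost with the free motion of two molecules enters only the free energy, with a plus sign.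

The 2-fluorophenyl member's reaction energy in electronic energy amounts to -84.1 kcal/mol, the difluoromethyl member's to -93.6 kcal/mol, so that the difluoromethyl member lies 9.5 kcal/mol lower.

For the reaction energy in free energy the calculation returns -66.3 kcal/mol for the 2-fluorophenyl member and -75.4 kcal/mol for the difluoromethyl member; the difference comes to 9.1 kcal/mol, and the lower value belongs to the difluoromethyl member.

Subtracting the 2-fluorophenyl member's reaction energy from the difluoromethyl member's gives the energy of a formal exchange: the difluoromethyl member's reaction forwards, the 2-fluorophenyl member's backwards.

The shifts from electronic energy to free energy are +17.8 kcal/mol (the 2-fluorophenyl member) and +18.2 kcal/mol (the difluoromethyl member); the difference reads -9.5 kcal/mol in electronic energy and -9.1 kcal/mol in free energy and so changes by 0.4 kcal/mol.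

For 363 pairs from 281 reactions of the class, the median sizes are 16.9 kcal/mol for the shift of a reaction energy and 0.3 kcal/mol for the change of a difference; in eight pairs out of ten the change stays at 0.8 kcal/mol or less; a lower member can be named in electronic energy in 186 pairs: in free energy the same member is lower in 170, the other in none, and the call is too close in 16; that count includes this pair.

For one more pair from the class, no correction is applied: the difference in electronic energy is taken over in free energy, and eight times out of ten that misses by 0.8 kcal/mol or less; the ranking is kept in 170 of 186 ranked pairs; one reaction energy alone shifts by 16.9 kcal/mol in the median, at least double the 0.3 kcal/mol of a difference; whether the harmonic treatment is right in itself, these counts do not say.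

For this pair the rule is off by 0.4 kcal/mol, a miss within the 0.8 kcal/mol that covers eight pairs in ten; the ranking is the same both times: the difluoromethyl member lies lower in electronic energy and in free energy.

How often such an estimate holds was counted on some computed cases of the class; for further cases it may hold less often.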